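Question: how does the five-membered ring `C[C:6]1(C)[O:2][NH:4][CH2:7][CH2:9]1` split into `C[C:6](C)=[CH2:9]` and `[O-:2][NH+:4]=[CH2:7]`, where on the path does the transition state lie, and how high is the barrier?

Start with what the drawn structures show. The ring holds five atoms: C6, O2, N4, C7 and C9. C6 carries two methyl groups and is bonded to the ring oxygen O2. O2 is bonded to N4, which bears one hydrogen. C7 and C9 are plain methylene carbons. To reach the products, C6-O2 breaks and C9-C7 breaks. C6-C9 rises to a double bond in the alkene fragment, and C7-N4 rises to a double bond in the three-atom fragment, where N4 is drawn with a positive and O2 with a negative formal charge. The five reacting atoms are the ring atoms themselves.

What would one expect from these structures alone? The forecaster reasoned that the step is the reverse of a dipolar cycloaddition, so the path should run through a single transition state in one stage. The forecaster argued that the bond from oxygen to the carbon with the two methyl groups should be the weaker of the two. It reasoned that the methyl groups would stabilise positive character growing on C6, while the bond between the two methylene carbons was expected to have no such help. C6-O2 was therefore expected to change before C9-C7. The forecaster thought that trading two single bonds for two pi bonds and a pair of separated charges should cost much energy, so the transition state should lie late. The forecaster judged that the barrier should be typical of thermal ring splittings of this sort.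

Now follow the path. Two conventions come before any number: the level is B3LYP-D3(BJ)/def2-SVP in the gas phase and the energies are given in electronic energy, unless something else is named; a barrier is counted from the minimum at the reactant end of the path; and by bond order is meant the Wiberg bond order in the IAO basis.

Look at the two ring bonds near the reactant end of the path: 4% into the stretch of the path in which the bonds change, the electronic energy at B3LYP-D3(BJ)/def2-SVP in the gas phase stands at 6.9 kcal/mol above the minimum at the reactant end of the path; C9-C7 is 1.58 Å long (bond order 0.96), C6-O2 is 1.65 Å long (0.81).

Next, look at the same two bonds at the product end, where the fragments stand apart: 100% into that stretch the energy stands at 33.9 kcal/mol; C9-C7 is 2.76 Å long (bond order 0.05), C6-O2 is 2.60 Å long (0.05).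

Where between these points is the top? The calculation gives this: the transition state comes at 56% of the stretch of the path in which the bonds change. On the position: the blind forecast that the transition state would be late holds: judged by how far the bond changes have come, the transition state is late.

How do the two breaking bonds share the path? For the bond to oxygen, the calculation finds that C6-O2 is half changed at 41% of the stretch of the path in which the bonds change. For the bond between the methylene carbons, C9-C7 is half changed at 49% of that stretch. On the sequence: the blind forecast that C6-O2 would change before C9-C7 along the path has the numbers leaning in its favour: they put C6-O2 ahead, though not by enough on every measure for a firm call. On the shape of the path: the forecast that the path would run in one stage holds: along the path the bonds change in one stage.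

How high is the top? The calculation gives a barrier of 42.4 kcal/mol in electronic energy above the minimum at the reactant end of the path at B3LYP-D3(BJ)/def2-SVP in the gas phase. With energies taken at the second level on the same geometries, it gives a barrier of 51.8 kcal/mol in electronic energy above the minimum at the reactant end of the path at ωB97M-V/def2-TZVP//B3LYP-D3(BJ)/def2-SVP in the gas phase. On the height: the blind forecast of 40.0 kcal/mol for the barrier in electronic energy above the minimum at the reactant end of the path at B3LYP-D3(BJ)/def2-SVP in the gas phase came out 2.4 kcal/mol too low.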